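On seeing `C=[CH:8][C:3]1(C(C)C)[O:4][CH:9]1O` drawn next to `C=[CH:8][CH:9](O)[C:3](C(C)C)=[O:4]`, the forecaster thought of a ring opening joined to a shift of the vinyl group, all in one transition state. The forecaster reasoned that the hydroxyl oxygen on C9 would take up the electron deficiency growing at C9 when the bond to the ring oxygen stretches. It reasoned that the vinyl group should migrate readily, since its pi electrons could reach both carbons at once. The forecaster expected the product to be the more stable side, because the small ring opens and a carbonyl group is made. On the barrier, the forecaster argued that separating charge with no acid and no solvent to help would be costly, and that the shift itself would be demanding. On the look of the transition state, the forecaster reasoned that the energy released would pull it toward the reactant, while it thought that both breaking bonds would need to be considerably stretched. Weighing these, the forecaster concluded that the transition state would be central. It expected the carbon-oxygen bond to be the more advanced of the two breaking bonds, since the hydroxyl group would assist its cleavage.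

What the drawings themselves say is plain enough. In the reactant, C3, O4 and C9 make a three-membered ring. C3 bears the vinyl carbon C8 and an isopropyl group, and C9 bears a hydroxyl group. In the product the ring is gone. C9-O4 breaks, C3-C8 breaks, C9-C8 forms, and C3-O4 rises to a double bond. The four reacting atoms make a ring of four at the transition state.

The geometry comes next. The calculation gives, for the three bonds that form or break, 2.18 Å for C9-C8 and 1.60 Å for C3-C8 and 2.30 Å for C9-O4 at the transition state. To put these lengths beside bond orders, a convention is needed: the bond orders are of Wiberg's kind, in the IAO basis and the charges are IAO charges, at B3LYP-D3(BJ)/def2-SVP on the data set's geometries. At the saddle point the calculation finds a C9-O4 bond order of 0.26 at the transition state and a C3-C8 bond order of 0.80. The new bond shows a C9-C8 bond order of 0.19, and the growing carbonyl shows a C3-O4 bond order of 1.20. On how much of its change each breaking bond has made: C9-O4 has made 77% of its change in bond order, and C3-C8 has made 20% of its change in bond order. For the three bonds as a group, the three forming and breaking bonds have made 39% of their change in bond order on average. The charges at the two ends of the opening bond are a charge of -0.69 e on O4 and a charge of 0.22 e on C9.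

Now the energies, with their convention stated once: energies are given in electronic energy at B3LYP-D3/TZVP in the gas phase, unless something else is named, and a barrier is counted from the reactant as the data set optimised it on its own. The RGD1 data set reports no path followed from this saddle point at a DFT level; it assigned the saddle point to this reaction with a trained classifier; the energies, at B3LYP-D3/TZVP, are the set's own, and the bond orders and charges are ours, at B3LYP-D3(BJ)/def2-SVP on the set's geometries. For the forward step the calculation gives a barrier in electronic energy at B3LYP-D3/TZVP in the gas phase (above the reactant as the data set optimised it on its own) that comes to 47.7 kcal/mol. For the balance between the two sides it gives a reaction energy in electronic energy at B3LYP-D3/TZVP in the gas phase (between the molecules of the two sides, each as the data set optimised it on its own) that comes to -22.0 kcal/mol. The way back has a 69.7 kcal/mol reverse barrier in electronic energy at B3LYP-D3/TZVP in the gas phase (above the product as the data set optimised it on its own).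

That leaves the verdicts, item by item. On the height of the barrier: the blind forecast of 36.0 kcal/mol for the barrier in electronic energy at B3LYP-D3/TZVP in the gas phase (above the reactant as the data set optimised it on its own) came out 11.7 kcal/mol too low. On the migrating group's old bond: the blind forecast of 1.95 Å for C3-C8 at the transition state came out 0.35 Å too long. On the ring bond that opens: the forecast of 2.00 Å for C9-O4 came out 0.30 Å too short. On where the transition state lies: the blind forecast that the transition state would be central does not hold: the transition state is early.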